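Look at the two molecules before you think about any energy. In `O=C(C(F)(F)F)[C:8]#[N+:1][S-:2]`, C8 carries a carbonyl group, and that carbonyl carbon in turn bears a trifluoromethyl group. C8 is triply bonded to N1, which has a formal positive charge, and N1 is bonded to S2, which has a formal negative charge. In `C[C:5](C)=[N:6]C(F)(F)F`, C5 carries two methyl groups and is double bonded to N6, and N6 bears a trifluoromethyl group.

Now put them side by side: `O=C(C(F)(F)F)[C:8]#[N+:1][S-:2].C[C:5](C)=[N:6]C(F)(F)F>>C[C:5]1(C)[C:8](C(=O)C(F)(F)F)=[N:1][S:2][N:6]1C(F)(F)F`. What has to change? C8-C5 forms, and S2-N6 forms. Those are the two new bonds. The triple bond C8-N1 has become a double bond in the product, and C5-N6 drops to a single bond. The product holds a five-membered ring.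

As drawn, from left to right, this step is a 1,3-dipolar cycloaddition of a nitrile sulfide to an imine. This way round is one of two ways in which these two partners could add; calculation alone does not settle which way such partners take in an experiment.

How high is the barrier of this step? And when you say "the barrier", which number do you mean? Two things are open: the kind of energy, and the point from which you count.

Let us fix a convention: unless the sentence names something else, read every energy as electronic energy at ωB97M-V/def2-TZVP on geometries from B3LYP-D3(BJ)/def2-SVP in the gas phase and every barrier as measured from the separated molecules. On that footing the step has a barrier of 13.5 kcal/mol above the separated molecules, in electronic energy at ωB97M-V/def2-TZVP//B3LYP-D3(BJ)/def2-SVP in the gas phase.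

Now walk through the kinds of energy, one at a time. Take zero-point energy first: here you meet a barrier of 14.6 kcal/mol above the separated molecules, in electronic energy with zero-point energy at ωB97M-V/def2-TZVP//B3LYP-D3(BJ)/def2-SVP in the gas phase. Enthalpy comes next, with a barrier of 13.9 kcal/mol above the separated molecules, in enthalpy at ωB97M-V/def2-TZVP//B3LYP-D3(BJ)/def2-SVP in the gas phase. And free energy? The harmonic treatment gives a barrier of 29.4 kcal/mol above the separated molecules, in free energy (harmonic, 1 atm) at ωB97M-V/def2-TZVP//B3LYP-D3(BJ)/def2-SVP in the gas phase.

The soft vibrations can be handled differently. In the treatment of low modes after Grimme, each vibration's entropy lies between that of a harmonic oscillator and that of a free rotor, the softer the vibration the closer to the rotor, while zero-point energy and enthalpy stay harmonic. With that treatment you get a barrier of 29.8 kcal/mol above the separated molecules, in free energy (low modes after Grimme, 1 atm) at ωB97M-V/def2-TZVP//B3LYP-D3(BJ)/def2-SVP in the gas phase.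

What remains among the kinds of energy? The standard state. Changing it in the harmonic treatment gives a barrier of 27.5 kcal/mol above the separated molecules, in free energy (harmonic, 1 M) at ωB97M-V/def2-TZVP//B3LYP-D3(BJ)/def2-SVP in the gas phase. With the low modes after Grimme, the calculation reaches a barrier of 27.9 kcal/mol above the separated molecules, in free energy (low modes after Grimme, 1 M) at ωB97M-V/def2-TZVP//B3LYP-D3(BJ)/def2-SVP in the gas phase.

Up to here every count began at the separated molecules. What happens if you begin at the complex that the two partners form? Counted from there, the step shows a barrier of 20.7 kcal/mol above the complex of the two partners, in electronic energy at ωB97M-V/def2-TZVP//B3LYP-D3(BJ)/def2-SVP in the gas phase. From the same zero, the free energy with low modes after Grimme comes to a barrier of 22.7 kcal/mol above the complex of the two partners, in free energy (low modes after Grimme, 1 atm) at ωB97M-V/def2-TZVP//B3LYP-D3(BJ)/def2-SVP in the gas phase. How far apart are the two zeros? Counted from the complex of the two partners the barrier in electronic energy at B3LYP-D3(BJ)/def2-SVP in the gas phase is 10.8 kcal/mol higher than counted from the separated molecules. The depth of the complex is no sharp number here: in a double-zeta basis close partners borrow each other's basis functions, and that lowers both the complex and the transition state by a few kcal/mol against the separated molecules.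

Where does the step lead? The path has a reaction energy that comes to -32.3 kcal/mol between the minima at the two ends of the path, in electronic energy at ωB97M-V/def2-TZVP//B3LYP-D3(BJ)/def2-SVP in the gas phase. It also has a reaction energy that comes to -18.4 kcal/mol between the minima at the two ends of the path, in electronic energy at B3LYP-D3(BJ)/def2-SVP in the gas phase.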